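A: Start with the bonds. In `C/[CH:8]=[C:3](C)\[C:2](C)=[CH:4]\O` one new bond is needed, C4-C8, which forms between the two ends of the four-carbon chain. C2-C4 drops to a single bond. C3-C8 drops to a single bond as well. C2-C3 rises to a double bond. The product is `C[C@@H:8]1[C:3](C)=[C:2](C)[C@@H:4]1O`.

B: So the chain C4, C2, C3, C8 closes on itself. Which groups ride along?

A: C4 bears the hydroxyl group and C8 a methyl group; C2 and C3 carry a methyl group each. In the product both C4 and C8 are stereocentres.

B: And the saddle point?

A: There the reacting atoms form a ring of four atoms. Its geometry, and those of the minima on either side, were optimised at B3LYP-D3(BJ)/def2-SVP in the gas phase. The other levels are single points on those structures.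

B: Then the open questions. How high is the barrier for closing this ring? What does each of the other levels give for it? What does the dispersion term contribute?

A: A convention before any energy: energies are given in electronic energy at B3LYP-D3(BJ)/def2-SVP in the gas phase, unless something else is named, and a barrier is counted from the minimum at the reactant end of the path.

B: Good. The barriers, then, going from one level to the next.

A: For the ring closure, keeping the structures of the saddle point and of the minima on both sides as B3LYP-D3(BJ)/def2-SVP gave them, the barrier in electronic energy above the minimum at the reactant end of the path in the gas phase is 36.1 kcal/mol at B3LYP-D3(BJ)/def2-SVP, 36.2 kcal/mol at B3LYP/def2-SVP and 39.1 kcal/mol at M06-2X/def2-TZVP.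

B: What about the two ends of the path, reactant against product?

A: At the geometry's own level the calculation finds a 5.6 kcal/mol reaction energy in electronic energy between the minima at the two ends of the path at B3LYP-D3(BJ)/def2-SVP in the gas phase. With the dispersion term left out there is a 4.9 kcal/mol reaction energy in electronic energy between the minima at the two ends of the path at B3LYP/def2-SVP//B3LYP-D3(BJ)/def2-SVP in the gas phase. The third level yields a 5.3 kcal/mol reaction energy in electronic energy between the minima at the two ends of the path at M06-2X/def2-TZVP//B3LYP-D3(BJ)/def2-SVP in the gas phase.

B: Now the shifts in the barrier. The dispersion term comes up before the other level does.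

A: On that term, at B3LYP-D3(BJ)/def2-SVP, in electronic energy, the D3(BJ) dispersion term moves the barrier, counted from the minimum at the reactant end of the path, by 0.1 kcal/mol, which counts as about the same.

B: And the remaining level?

A: For this saddle point, set against B3LYP-D3(BJ)/def2-SVP, M06-2X/def2-TZVP//B3LYP-D3(BJ)/def2-SVP raises the barrier, counted from the minimum at the reactant end of the path, by 3.0 kcal/mol, both in electronic energy in the gas phase.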